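Let us put the reaction on the board as drawn: `C[C:4](C)([CH:5]=[O:9])[C:2](O)=[CH2:3]>>C[C:4](C)=[CH:5][OH:9].O[C:2]#[CH:3]`. Is it the carbon-carbon bond between the quaternary carbon bearing the two methyl groups and the hydroxyl-bearing enol carbon that has come furthest at the transition state?

We have an aldehyde whose neighbouring quaternary carbon also holds an enol group. It splits into an enol and a hydroxy alkyne. O9-H3 forms, H3-C3 breaks and C4-C2 breaks. For these two fragments, where the path ends, the product molecules lie side by side in one complex.

In the order reactant end of the path, transition state, product end, the bonds that change have these Wiberg orders (IAO basis, at B3LYP-D3(BJ)/def2-SVP): O9-H3 0.00, 0.47, 0.83; H3-C3 0.95, 0.39, 0.01; C4-C2 0.96, 0.23, 0.00; C2-C3 1.83, 2.29, 2.72; C4-C5 0.94, 1.52, 1.71; C5-O9 1.94, 1.28, 1.10.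

In the calculation, of the bonds that form or break, C4-C2, which breaks, has come furthest at the transition state, 77% of its change in bond order, and O9-H3, which forms, least, 57%. C4-C2 is the link from the quaternary carbon to the enol carbon, and O9-H3 joins the aldehyde oxygen to a hydrogen of the methylene end.

The synchronicity at the transition state is 0.90: it is counted only over the bonds that form or break (O9-H3, H3-C3 and C4-C2), not over those that only change their order, and 1 would mean that all of them have gone through the same share of their change in bond order.

The IAO charges on the named atoms, at B3LYP-D3(BJ)/def2-SVP, in e, again at the reactant end of the path, the transition state and the product end: H3 0.14, 0.27, 0.35; C3 -0.39, -0.39, -0.36; C2 0.21, 0.21, 0.17; C4 -0.03, -0.04, -0.08; C5 0.27, 0.13, 0.05; O9 -0.37, -0.47, -0.45.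

C5 is the aldehyde carbon, sitting between the oxygen O9 and the quaternary carbon C4, and among the named atoms C5 has become more negative by 0.14 e on the way to the transition state, more than any other. H3 is the hydrogen that starts on the methylene carbon C3 of the enol, and among the named atoms H3 has become more positive by 0.13 e on the way to the transition state, more than any other.

Reactant end of the path, transition state, product end: in that order, the sum of the Wiberg orders of the changing bonds that end at one atom: C5 (C4-C5 and C5-O9): 2.88, 2.80, 2.81, all three within 0.10 of each other; H3 (O9-H3 and H3-C3): 0.95, 0.86, 0.84, the transition state's neither the lowest nor the highest of the three by as much as 0.10.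

For this splitting of the aldehyde at the quaternary carbon, we find a 77.1 kcal/mol barrier in electronic energy above the minimum at the reactant end of the path at ωB97M-V/def2-TZVP//B3LYP-D3(BJ)/def2-SVP in the gas phase.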